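We begin at the drawn structure, `[cH:7]1[c:12]([c:8](ccc1OC(F)(F)F)[O:2]c1cc(F)c(S(=O)(Nc2nncs2)=O)cc1Cl)-[c:1]1[n:9]([n:6]c[cH:11]1)[CH:5]1CN([CH2:3]1)C`, and walk in from its methyl end. That methyl sits on the nitrogen of an azetidine, and ring carbon C5, opposite that nitrogen, carries H5 and bonds to N9 of a pyrazole. Energies and structures were obtained with a neural network potential, OrbMol v2. From N9 we step to C1, which holds the bond C1-C12 to a benzene ring, and C1-C12 is the moving part. That benzene holds a trifluoromethoxy group on the carbon beside C7, and at C8 it holds O2, the ether link to a second benzene bearing fluorine, chlorine and a sulfonamide whose nitrogen leads to a thiadiazole. No bond forms or breaks: this is a turn around the bond linking two aromatic rings, through the plane. We mark the neighbours on both sides of the bond on the board. Next to the axis, C8 bears an ether oxygen, C7 bears a hydrogen, N9 bears a branched alkyl carbon and C11 bears a hydrogen. Going through the plane brings N9 past C7 and C11 past C8.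

The drawing leaves several things open, and we write them down. How far apart do the two ring planes stand at each of the three points? Does the axis bond change length on the way through? Which contacts tighten on the two edges? Does the azetidine stay put during the turn? How tall is the climb, and do the two ends come out level?

We take the shape first. Before the turn the twist of one ring against the other is about 70°, at the transition state 1°, after the turn about 55°. At the saddle point the torsion N9-C1-C12-C8 comes to 179°. Before the turn C1-C12 is 1.48 Å, at the saddle point 1.48 Å, after the turn 1.47 Å. The potential stands in for ωB97M-V with def2-TZVPD. Now we turn to the two edges. Where N9 passes C7, the nearest approach is H5···H7 at 1.94 Å. On the edge where C11 faces C8, the closest contact at the saddle point is H11···O2 at 2.18 Å. Next we look at the azetidine on its pyrazole. The torsion angle C3-C5-N9-N6 measures -103° in the transition state, and a turn about C5-N9 comes with the motion. Then we write up the ledger. The measure is gas-phase electronic energy, from the first minimum. The path takes a climb of 6.7 kcal/mol to the saddle point. The barrier rests on one initial conformer. The end minus the start comes to 0.6 kcal/mol, and the two count as level. A second flat form, N9 beside C8, was left out.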